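Start with what sits at the reacting atoms of this step: `CC(C)C[C:9]1=[CH:4][S:7][C:1](C)(C)[CH:8]=[CH:5]1>>CC(C)C/[C:9]([CH:4]=[S:7])=[CH:5]/[CH:8]=[C:1](C)C`. As drawn, from left to right, this step is a six-electron ring opening of a 2H-thiopyran, in which the bond from sulfur to the saturated ring carbon breaks, to an open-chain thiocarbonyl compound with a cis middle double bond. What does C1 carry? Two methyl groups, and its ring neighbours are S7 and C8. And the rest of the ring? C9 carries an isobutyl group, while C4, C5 and C8 each carry one hydrogen. S7 bears no substituent and stands between C1 and C4. As drawn, the ring has six atoms, with double bonds at C9-C4 and C8-C5 and a single bond at C5-C9. Which bonds change? S7-C1 breaks, and the ring opens. S7-C4 rises to a double bond, which gives a thiocarbonyl end at C4. C1-C8 rises to a double bond, and C1 now stands at the other chain end with its two methyl groups. C5-C9 rises to a double bond, and C9 now bears that bond, the isobutyl group and the thiocarbonyl carbon. C9-C4 drops to a single bond, and C8-C5 drops to a single bond. Geometries from B3LYP-D3(BJ)/def2-SVP; on them electronic energies in the gas phase, barriers from the reactant at its lowest located minimum. This step's barrier reads 30.7 kcal/mol at M06-2X/def2-TZVP and 32.2 kcal/mol at ωB97M-V/def2-TZVP, a move by +1.5 kcal/mol. Computed alike, 290 steps of its class show a median move of +1.2 kcal/mol; the middle eight tenths reach from +0.8 kcal/mol to +1.4 kcal/mol: this step lies over the upper end of that span. Take what M06-2X/def2-TZVP gives for the barrier of a next step computed alike, add the class's median, and the result estimates the ωB97M-V/def2-TZVP barrier within an allowance of 0.4 kcal/mol: of the steps counted, eight of ten or more bear that out. With nothing added this step's barriers at M06-2X/def2-TZVP and at ωB97M-V/def2-TZVP lie 1.5 kcal/mol apart; adding the median gives 31.9 kcal/mol and leaves 0.3 kcal/mol: within the allowance; the allowance is the greater distance from the median to an end of the span, so a step past the end nearer the median may still lie within it. This step belongs to the 290 steps counted.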